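Look at what sits at the reacting atoms in `C[C:7](O)=[O:6].C[CH:1](N)O>>C[C:7](O)([OH:6])[C:1](C)(N)O`: C7 carries a methyl group, a hydroxyl group and a double bond to O6, and C1 carries a methyl group, an amino group, a hydroxyl group and H1. What changes in this step is this: a carbon-carbon bond forms, a hydrogen-oxygen bond forms, a carbon-hydrogen bond breaks and a carbon-oxygen double bond becomes a single bond; the class of this step holds steps that start from two molecules, taken from a public data set and computed anew, that share one pattern of such changes with it. For the class it counts which bonds change and which of them share an atom, nothing else in the molecules; no member has more than 10 non-hydrogen atoms. What are the two molecules? The one with C7 is acetic acid, with C7 as its carboxyl carbon and O6 as its carbonyl oxygen. The other is an amino alcohol, whose C1 holds the amino group and the hydroxyl group on one carbon, and H1 is the one hydrogen on that carbon. Which bonds change, and between which atoms? C1-C7 forms and joins the two molecules through these carbons. H1-O6 forms as well, C1-H1 breaks, and C7-O6 drops to a single bond, all in the same step. At the saddle point, C1, H1, O6 and C7 make up a ring of four reacting atoms. And what is new in the product? C1 now bears C7 where H1 stood, and it carries no hydrogen. O6 with H1 is a hydroxyl group, and C7 now bears two hydroxyl groups, its methyl group and C1. The two barriers are taken from the separated molecules; one level serves throughout, B3LYP-D3(BJ)/def2-SVP in the gas phase, for geometries and harmonic frequencies too; in this class two molecules meet at the saddle point. The energy that vibrations keep at absolute zero, the zero-point energy, differs between starting point and saddle point: that difference is added to the electronic barrier. This step's barrier: 75.4 kcal/mol in electronic energy, 72.7 kcal/mol with zero-point energy; the correction is -2.7 kcal/mol. Four in five of 86 counted steps of the class show a correction from -2.9 kcal/mol to -1.0 kcal/mol, median -2.0 kcal/mol; this step's correction lies inside that range. With 2.0 kcal/mol taken off, the electronic barrier met the barrier with zero-point energy within 1.0 kcal/mol in at least four of five counted steps; the same serves for a further step of the class. What the median correction gives here, 73.4 kcal/mol, misses the computed 72.7 kcal/mol by 0.7 kcal/mol: inside the margin.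

How often such an estimate holds was counted on some computed cases of the class; for further cases it may hold less often.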